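Question: for the methyl shift `[H]/N=[C-:4]/[NH+:1]=[C:6](/C)[CH:5](C)[CH3:7]>>[H]/N=[C:4](/[NH:1]/[C:6](C)=[CH:5]\C)[CH3:7]`, how high is the barrier at each of four levels of theory, and how do the other levels stand against the level of the geometry?

Answer. The structures come first. In the reactant `[H]/N=[C-:4]/[NH+:1]=[C:6](/C)[CH:5](C)[CH3:7]`, C4 carries a formal negative charge; it is double-bonded to an imine nitrogen with one hydrogen and single-bonded to N1. N1 carries the formal positive charge and one hydrogen, and it is double-bonded to C6. C6 bears a methyl group and the carbon C5. C5 holds one hydrogen and two methyl groups, one of which is C7. The product `[H]/N=[C:4](/[NH:1]/[C:6](C)=[CH:5]\C)[CH3:7]` has C7 on C4, no formal charges, and a double bond between C6 and C5.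

Four changes can be read from this pair of drawings. C7-C4 forms. C7-C5 breaks. C6-C5 rises to a double bond. N1-C6 drops to a single bond. A methyl group thus leaves C5 and arrives at C4, while the chain from C4 through N1 and C6 to C5 stays connected throughout.

The saddle point and the minima on both sides of it were optimised at B3LYP-D3(BJ)/def2-SVP in the gas phase. Every other level is a single point on those same structures. What stays open can be put as questions. How high is the barrier for moving C7? What does each of the other three levels make of it? What is the share of the dispersion term? Where does the product lie against the reactant?

An energy needs its convention: barriers are counted from the minimum at the reactant end of the path; unless something else is named they are given in electronic energy, in the gas phase, at B3LYP-D3(BJ)/def2-SVP.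

As for the height of the climb, with the saddle point and the minima on both sides kept as optimised at B3LYP-D3(BJ)/def2-SVP, the barrier in electronic energy above the minimum at the reactant end of the path in the gas phase comes to 38.2 kcal/mol at B3LYP-D3(BJ)/def2-SVP, 38.8 kcal/mol at B3LYP/def2-SVP, 40.4 kcal/mol at M06-2X/def2-TZVP and 41.3 kcal/mol at ωB97M-V/def2-TZVP.

The reaction energies have their own paragraph. For the geometry's own level the calculation finds a -50.7 kcal/mol reaction energy in electronic energy between the minima at the two ends of the path at B3LYP-D3(BJ)/def2-SVP in the gas phase. With the dispersion term left out, the result is a -51.0 kcal/mol reaction energy in electronic energy between the minima at the two ends of the path at B3LYP/def2-SVP//B3LYP-D3(BJ)/def2-SVP in the gas phase. The third level yields a -53.9 kcal/mol reaction energy in electronic energy between the minima at the two ends of the path at M06-2X/def2-TZVP//B3LYP-D3(BJ)/def2-SVP in the gas phase. The fourth yields a -53.4 kcal/mol reaction energy in electronic energy between the minima at the two ends of the path at ωB97M-V/def2-TZVP//B3LYP-D3(BJ)/def2-SVP in the gas phase.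

Now the shifts of the barrier against the geometry's own level, in the same order of levels. On the dispersion term, at B3LYP-D3(BJ)/def2-SVP, in electronic energy, the D3(BJ) dispersion term moves the barrier, counted from the minimum at the reactant end of the path, by 0.6 kcal/mol, which counts as about the same. For the third level, in electronic energy in the gas phase, the change from B3LYP-D3(BJ)/def2-SVP to M06-2X/def2-TZVP//B3LYP-D3(BJ)/def2-SVP raises the barrier, counted from the minimum at the reactant end of the path, by 2.2 kcal/mol. For the fourth level, in electronic energy in the gas phase, the change from B3LYP-D3(BJ)/def2-SVP to ωB97M-V/def2-TZVP//B3LYP-D3(BJ)/def2-SVP raises the barrier, counted from the minimum at the reactant end of the path, by 3.1 kcal/mol.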